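`CCOC(=O)[C:1]#[N+:3][S-:2].C[C:8](C)=[CH:5]OC(F)(F)F`

C1-C5 and S2-C8 are the two bonds to be made in `CCOC(=O)[C:1]#[N+:3][S-:2].C[C:8](C)=[CH:5]OC(F)(F)F>>CCOC(=O)[C:1]1=[N:3][S:2][C:8](C)(C)[C@@H:5]1OC(F)(F)F`, and no pair of bonded atoms comes apart. As drawn, from left to right, this step is a 1,3-dipolar cycloaddition of a nitrile sulfide to an alkene. The left side holds two separate molecules. The first is the nitrile sulfide: C1 is triply bonded to N3, N3 bears a formal positive charge, and the terminal atom S2 bears a formal negative charge. An ethyl ester group is attached to C1 through its carbonyl carbon, and C1 carries no hydrogen. The second molecule is the alkene, whose double bond joins C5 and C8. C8 carries two methyl groups and no hydrogen; C5 carries one hydrogen and an oxygen, and that oxygen bears a trifluoromethyl group. The right side holds one molecule, with no formal charges and with a five-membered ring. The ring reads C1, N3, S2, C8, C5 in sequence, with C5 bonded back to C1. C1-N3 is a double bond on this side, and C5-C8 drops to a single bond. The carbon end of the nitrile sulfide is thus joined to the oxygen-bearing alkene carbon, and its sulfur end to the carbon with the two methyl groups. C5 has four different neighbours in the product, namely hydrogen, oxygen, C1 and C8, and it is drawn as a stereocentre with one defined configuration. C8 has S2, C5 and two identical methyl groups as its neighbours, and it is no stereocentre. Each reaction energy is taken between the separate, relaxed molecules of the two sides; the geometries come from B3LYP-D3(BJ)/def2-SVP and stay the same at both levels; the energies are electronic, in the gas phase. From B3LYP/def2-SVP to B3LYP-D3(BJ)/def2-SVP this step's reaction energy goes from -34.6 kcal/mol to -45.6 kcal/mol: a shift of -11.0 kcal/mol. For this class (792 counted steps), the median shift is -10.1 kcal/mol, with eight of ten between -11.9 kcal/mol and -8.1 kcal/mol; this step, one of those counted, lies inside that span. On a further step of the class, the estimate of the reaction energy at B3LYP-D3(BJ)/def2-SVP is the value at B3LYP/def2-SVP less 10.1 kcal/mol, give or take 2.0 kcal/mol, that span's farthest reach from its median; what the margin covers is the shift's spread among the counted steps, not the error of either level. This step by the rule: -34.6 kcal/mol less 10.1 kcal/mol comes to -44.7 kcal/mol; the value computed at B3LYP-D3(BJ)/def2-SVP is -45.6 kcal/mol, 0.9 kcal/mol away, inside the margin. B3LYP-D3(BJ)/def2-SVP puts this step's reaction energy too high: on the same geometries ωB97M-V/def2-TZVP gives -54.4 kcal/mol.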